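Question: starting from the structures in `C[N+:6](=[CH2:4])[N-:2]C(=O)C(F)(F)F.c1cncc([C:8]#[CH:3])c1>>C[N:6]1[CH2:4][CH:3]=[C:8](c2cccnc2)[N:2]1C(=O)C(F)(F)F`, how does this step run from its reactant end to its product end, where does its transition state lie, and in what order do its bonds change?

Two new bonds form: C4-C3 and N2-C8. The drawing marks no bond as broken outright, yet two bonds of the reactants appear with a different drawn order on the product side. C4-N6 drops to a single bond, and the triple bond C3-C8 ends as a double bond.

The structures say which atoms meet. In `C[N+:6](=[CH2:4])[N-:2]C(=O)C(F)(F)F`, C4 is a methylene end doubly bonded to N6, which carries a methyl group and the formal positive charge. N2, the neighbour of N6, carries the formal negative charge and the trifluoroacetyl group. In `c1cncc([C:8]#[CH:3])c1`, C3 is the terminal alkyne carbon with its hydrogen, and C8 is the alkyne carbon attached to the pyridine ring. The chain C4, N6, N2 therefore meets the pair C3, C8 at both of its ends. The drawn product `C[N:6]1[CH2:4][CH:3]=[C:8](c2cccnc2)[N:2]1C(=O)C(F)(F)F` contains a five-membered ring. In that ring N6 and N2 remain neighbours, and the pyridine ring stays on C8.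

As drawn, from left to right, this step is a 1,3-dipolar cycloaddition of an azomethine imine to an alkyne.

The drawing leaves the energies and the timing open, and the answer now turns to the calculation. The level is B3LYP-D3(BJ)/def2-SVP in the gas phase, the energies are given in electronic energy and a barrier is counted from the complex of the two partners, unless something else is named. Charges are IAO charges and bond orders are Wiberg bond orders in the IAO basis.

Where does the transition state lie? The transition state lies at 21% of the stretch of the path in which the bonds change.

How high is the climb to it? The calculation gives a 14.1 kcal/mol barrier above the complex of the two partners, in electronic energy at B3LYP-D3(BJ)/def2-SVP in the gas phase. Beside it stands a 19.6 kcal/mol barrier above the complex of the two partners, in electronic energy at ωB97M-V/def2-TZVP//B3LYP-D3(BJ)/def2-SVP in the gas phase.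

Is this transition state early or late? Early or late is judged here by the bond orders: on average the two forming bonds have come 26% of their way at the transition state (early under 40%, late over 60%), which makes it early; the place on the way, in per cent of the stretch, is a second measure.

Which of the two new bonds has come further at the transition state? At the transition state, N2-C8 is less advanced than C4-C3.

The atoms to watch next are C4 and C3, and then N2 and C8. Once 25% of the stretch of the path in which the bonds change lies behind, the electronic energy at B3LYP-D3(BJ)/def2-SVP in the gas phase has come to 13.4 kcal/mol above the complex of the two partners; C4-C3 measures 1.90 Å (bond order 0.55), N2-C8 measures 2.86 Å (0.11).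

Do the two bonds change together or one after the other? Along the path C4-C3 changes before N2-C8.

At what point does each of them reach its midpoint? C4-C3 is half changed at 24% of the stretch of the path in which the bonds change, and N2-C8 is half changed at 71% of that stretch.

The path has a single stage.

N2 and C8 are the pair to look at once more, with C4 and C3 beside them. Once 97% of the stretch of the path in which the bonds change lies behind, the electronic energy at B3LYP-D3(BJ)/def2-SVP in the gas phase has come to 25.0 kcal/mol below the complex of the two partners; C4-C3 measures 1.52 Å (bond order 1.01), N2-C8 measures 1.50 Å (0.93).

The path goes on beyond the point at 97% of that stretch: the energy there is still 18.1 kcal/mol above the minimum at the product end of the path. The calculation finds a -43.1 kcal/mol reaction energy between the minima at the two ends of the path, in electronic energy at B3LYP-D3(BJ)/def2-SVP in the gas phase.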